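`C/[N:7]=[N+:8](\C)[N-:2]C(=O)C(F)(F)F.C[CH:9]=[CH2:3]`

One group changes and nothing else, and I start there. The group on N2 is trifluoroacetyl in `C/[N:7]=[N+:8](\C)[N-:2]C(=O)C(F)(F)F` and isopropyl in `C/[N:7]=[N+:8](\C)[N-:2]C(C)C`. The rest of the dipole stays put: a methyl on N8, a methyl on N7. The partner in both reactions is `C=CC`. I write the trifluoroacetyl reaction out: `C/[N:7]=[N+:8](\C)[N-:2]C(=O)C(F)(F)F.C[CH:9]=[CH2:3]>>C[N:7]1[N:8](C)[N:2](C(=O)C(F)(F)F)[CH2:3][C@@H:9]1C`. Reading it, N7 bonds to C9 and N2 bonds to C3. Those are the two new bonds. N7, N8, N2, C3 and C9 close into a ring of five atoms. The changed group sits directly on an atom that gains a bond.

Now my questions. How high is the barrier for each member? How do N2-C3 and N7-C9 stand against each other in each transition state? Which atoms carry a different charge there? Where does each reaction end?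

Barrier comes next. A word on the energies: unless something else is named, an energy here is an electronic energy at ωB97M-V/def2-TZVP on geometries from B3LYP-D3(BJ)/def2-SVP in the gas phase and a barrier is counted from the separated molecules. Now the swap, read from the trifluoroacetyl side: going from the trifluoroacetyl member to the isopropyl member raises the barrier in electronic energy above the separated molecules at ωB97M-V/def2-TZVP//B3LYP-D3(BJ)/def2-SVP in the gas phase by 6.5 kcal/mol, from 10.8 kcal/mol to 17.3 kcal/mol.

On to the transition states. I need a convention for the bonds and atoms: by bond order is meant the Wiberg bond order in the IAO basis, by charge the IAO charge, at B3LYP-D3(BJ)/def2-SVP. The group stands on N2. The bond to ask about now is N2-C3, beside its partner N7-C9. N7-C9 and N2-C3 are about equally far along at the transition state of the trifluoroacetyl member. Turning to the other member, N7-C9 and N2-C3 are about equally far along at the transition state of the isopropyl member. Set side by side, the two members are about the same in the mean share of their change in bond order that the two forming bonds have made, the charge on N2, the charge on C9 and the synchronicity, all at the transition state.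

What differs, then? I look at the alkene end. C3 is the carbon that receives N2. The charge on C3 at the transition state of the trifluoroacetyl member, -0.26 e, is more positive than that at the transition state of the isopropyl member, -0.30 e.

Where does each reaction end? Both end in the ring I drew, and the reaction energy in electronic energy between the separate, relaxed molecules of the two sides at ωB97M-V/def2-TZVP//B3LYP-D3(BJ)/def2-SVP in the gas phase for the isopropyl member, -35.6 kcal/mol, is higher than that for the trifluoroacetyl member, -45.6 kcal/mol. There is a second pair of barriers to set beside the first: the barrier in electronic energy above the separated molecules at B3LYP-D3(BJ)/def2-SVP in the gas phase for the trifluoroacetyl member, 3.8 kcal/mol, is lower than that for the isopropyl member, 13.1 kcal/mol.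

One reacting atom remains, N7, at the far end of the dipole from the group. The charge on N7 at the transition state of the trifluoroacetyl member, -0.21 e, is more positive than that at the transition state of the isopropyl member, -0.26 e. Does the charge on N7 go along with the barrier in this pair?

In this pair the lower barrier in electronic energy above the separated molecules at ωB97M-V/def2-TZVP//B3LYP-D3(BJ)/def2-SVP in the gas phase goes with the less negative charge on N7 at the transition state.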